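Note to self, start with what sits at the reacting atoms: both reacting carbons are formyl carbons of a carboxylic acid, each with one hydrogen, a carbonyl oxygen and a hydroxyl oxygen on it, in `O[CH:4]=[O:6].O=[CH:7][OH:8]>>O[CH2:4][OH:6].O=[C:7]=[O:8]`. In this step a carbon-hydrogen bond forms, a hydrogen-oxygen bond forms, a carbon-hydrogen bond breaks, a hydrogen-oxygen bond breaks, a carbon-oxygen single bond becomes a double bond and a carbon-oxygen double bond becomes a single bond; the steps of its class, steps that start from two molecules, taken from a public data set and computed anew, all share this pattern of bonds between the same elements. The sorting looks at the changing bonds and at which of them share an atom, at nothing beyond in the molecules; the members hold up to 9 non-hydrogen atoms.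

Both molecules are formic acid, and the labels give them different jobs. In the molecule labelled at C4 and O6, C4 has three neighbours: its own hydrogen, a hydroxyl group and the carbonyl oxygen O6. This molecule takes up the hydrogens. In the molecule labelled at C7 and O8, C7 carries H7, an unlabelled carbonyl oxygen and the hydroxyl oxygen O8, and O8 carries H8. This molecule hands over the hydrogens. H7 moves from carbon to carbon: H7-C7 breaks and C4-H7 forms. H8 moves from oxygen to oxygen: O8-H8 breaks and O6-H8 forms. C7-O8 rises to a double bond, and C4-O6 drops to a single bond. At the saddle point the reacting atoms form a ring of six atoms: C4, O6, H8, O8, C7, H7. New in the products: methanediol, where C4 now bears two hydroxyl groups and two hydrogens, and carbon dioxide, where C7 bears two doubly bonded oxygens and no hydrogen.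

On geometries from B3LYP-D3(BJ)/def2-SVP throughout: electronic energies in the gas phase, with barriers from the separated molecules. This step's barrier reads 29.2 kcal/mol at B3LYP-D3(BJ)/def2-SVP and 39.1 kcal/mol at ωB97M-V/def2-TZVP, a move by +9.9 kcal/mol. That move has a median of +9.1 kcal/mol in its class (30 steps computed alike) and runs from +8.1 kcal/mol to +10.1 kcal/mol in eight of ten: this step lies inside that span. Take the barrier at B3LYP-D3(BJ)/def2-SVP of a next step computed alike and add the median of its class; the barrier at ωB97M-V/def2-TZVP should lie within 1.0 kcal/mol of that: in the class itself that held for eight of ten or more of the steps. Left as it stands, this step's 29.2 kcal/mol at B3LYP-D3(BJ)/def2-SVP lies 9.9 kcal/mol from its barrier at ωB97M-V/def2-TZVP; once the median is added the distance is 0.8 kcal/mol (the sum: 38.3 kcal/mol): within the allowance. This step belongs to the 30 steps counted.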